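A student asks: which bonds change when this nitrile imine becomes an azine? Start with the groups on the reacting atoms in `C[C:5]#[N+:10][N-:6]/[C:2](C)=[C:8](/Cl)[CH3:1]>>C/[CH:5]=[N:10]/[N:6]=[C:2](/C)[C:8](Cl)=[CH2:1]`. C5 carries a methyl group and is triple-bonded to N10, and C1 is itself a methyl carbon, attached to C8, which also bears the chlorine.

The step drawn here, read from left to right, is a [1,6] shift of hydrogen from a methyl group, cis to the dipole on the far carbon of the vinyl group, to the nitrile carbon of an N-vinyl nitrile imine, giving an azine.

This shift is one of two rival steps of this nitrile imine, and this calculation does not show it to beat the other, ring closure to a 4H-pyrazole.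

On the left stands the nitrile imine, with a formal positive charge on N10 and a formal negative charge on N6; C2, which carries a further methyl group, is double-bonded to C8. On the right stands the azine, which has no formal charges. The new bond is H1-C5, and H1-C1 is gone: H1 passes from C1 to C5, where it sits beside the methyl group. N10-C5 drops to a double bond and C2-N6 rises to a double bond. C8-C2 drops to a single bond, while C1-C8 rises to a double bond, and C1 ends up as a methylene end.

A reaction energy is the difference between the reactant and the product, each at its lowest located minimum; the comparison is of electronic energies in the gas phase; one set of geometries, optimised at B3LYP-D3(BJ)/def2-SVP, serves both levels.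

From B3LYP-D3(BJ)/def2-SVP to B3LYP-D3(BJ)/def2-TZVP this step's reaction energy goes from -17.0 kcal/mol to -18.1 kcal/mol: a shift of -1.1 kcal/mol.

Within the class, over 99 counted steps, the shift has its median at -1.4 kcal/mol; -1.9 kcal/mol to -0.7 kcal/mol holds eight of ten; this step is not among those counted; it lies inside that span.

As to a further step of the class, the estimate of the reaction energy at B3LYP-D3(BJ)/def2-TZVP is the value at B3LYP-D3(BJ)/def2-SVP less 1.4 kcal/mol, give or take 0.7 kcal/mol, that span's farthest reach from its median; that margin is on the change of level alone.

On this step: -17.0 kcal/mol less 1.4 kcal/mol gives -18.4 kcal/mol; at B3LYP-D3(BJ)/def2-TZVP the calculation gives -18.1 kcal/mol; the two values lie 0.3 kcal/mol apart, inside the margin; without the median shift the two values lie 1.1 kcal/mol apart.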